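Start with what sits on the reacting atoms, and read it straight off the drawing: `COc1ccccc1[C@:9]1(C(F)(F)F)[CH2:8][C:3](=O)[O:2]1>>COc1ccccc1[C:9](C(F)(F)F)=[CH2:8].O=[C:3]=[O:2]`. As drawn, from left to right, this step is a loss of carbon dioxide from a beta-lactone ([2+2] cycloreversion to an alkene).

Take the left-hand side. What do you have? A ring of four atoms: O2, C3, C8 and C9 in that order, with C9 joined back to O2. C3 is the carbonyl carbon of the lactone: it carries one oxygen outside the ring by a double bond and is tied to the ring oxygen O2 by a single bond. C8, its neighbour, is a methylene, with two hydrogens beyond its ring partners C3 and C9. And C9? It bears no hydrogen at all. Four different groups sit on it: the ring oxygen O2, the methylene C8, a trifluoromethyl group and an aryl ring. That aryl ring is a benzene ring with a methoxy group on the carbon right next to the one joined to C9, so the methoxy group stands ortho to the point of attachment. C9 is also a stereocentre, with its configuration drawn.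

What changes between these labelled atoms? Two ring bonds break, on opposite sides of the ring: C8-C3 breaks, and C9-O2 breaks. The other two ring bonds remain and change their order: C8-C9 rises to a double bond, and O2-C3 rises to a double bond.

On the right you now have two molecules. One is an alkene: C9, bearing the trifluoromethyl group and the aryl ring and no longer a stereocentre, is double-bonded to the terminal methylene C8. The other is carbon dioxide, with C3 double-bonded to O2 and to the former carbonyl oxygen.

B3LYP-D3(BJ)/def2-SVP, gas phase, for energies, geometries and harmonic frequencies alike; in this class one molecule passes through the saddle point, and both barriers count from the reactant at its lowest located minimum. The energy that vibrations keep at absolute zero, the zero-point energy, differs between starting point and saddle point: that difference is added. This reaction's barrier: 35.4 kcal/mol in electronic energy, 33.5 kcal/mol with zero-point energy; the correction is -1.9 kcal/mol. Four in five of 170 counted reactions of the class show a correction from -2.8 kcal/mol to -2.0 kcal/mol, median -2.4 kcal/mol. Taking 2.4 kcal/mol off the electronic barrier of each of these reactions gave the one with zero-point energy to within 0.4 kcal/mol in at least four cases in five: the margin to keep. Here: 33.0 kcal/mol with the median correction, 33.5 kcal/mol by the calculation: 0.5 kcal/mol apart, outside the margin. B3LYP-D3(BJ)/def2-SVP puts this step's electronic barrier too low: on the same geometries ωB97M-V/def2-TZVP gives 44.4 kcal/mol.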